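`c1ccc([C:2]2=[N:7][C@H:8](c3ccncc3)[CH2:4]2)cc1`

C4-C8 has to break in `c1ccc([C:2]2=[N:7][C@H:8](c3ccncc3)[CH2:4]2)cc1>>c1ccc([C:2](/[N:7]=[CH:8]\c2ccncc2)=[CH2:4])cc1`. I look at the reactant. It holds a four-membered ring, and two other rings are attached to it. C2 carries the phenyl ring. C8 carries the pyridine ring. C4 is the methylene carbon of the ring, and it stays bonded to C2. Now I go through the remaining bonds. C2-N7 drops to a single bond. C2-C4 rises to a double bond. N7-C8 rises to a double bond. So the four-membered ring is gone, and I am left with an open chain: a carbon bearing the phenyl ring and a methylene end, then nitrogen, then the carbon bearing the pyridine ring.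

As drawn, from left to right, this step is a four-electron ring opening of a 1-azetine.

I commit to one saddle point between the two ends. How high is it? From where do I count it? Does the number move when the level moves? And where does the step end?

Before any number I fix the terms: energies are given in electronic energy at ωB97M-V/def2-TZVP//B3LYP-D3(BJ)/def2-SVP in the gas phase, unless something else is named, and a barrier is counted from the reactant at its lowest located minimum. The ring opening faces a barrier in electronic energy above the reactant at its lowest located minimum at ωB97M-V/def2-TZVP//B3LYP-D3(BJ)/def2-SVP in the gas phase that comes to 39.4 kcal/mol.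

Now the starting point. One molecule reacts here, so I have no two partners to separate. Beside the first count stands a barrier in electronic energy above the minimum at the reactant end of the path at ωB97M-V/def2-TZVP//B3LYP-D3(BJ)/def2-SVP in the gas phase that comes to 39.4 kcal/mol.

Next the level of theory. What does this saddle point cost at each level I have? Keeping the structures of the saddle point and of the minima on both sides as B3LYP-D3(BJ)/def2-SVP gave them, the barrier in electronic energy above the reactant at its lowest located minimum in the gas phase is 34.9 kcal/mol at B3LYP-D3(BJ)/def2-SVP, 33.6 kcal/mol at B3LYP-D3(BJ)/def2-TZVP, 38.9 kcal/mol at M06-2X/6-311+G(d,p), 38.7 kcal/mol at M06-2X/def2-TZVP and 39.4 kcal/mol at ωB97M-V/def2-TZVP.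

I take the shifts one at a time, each against the level that made the geometry. The first shift keeps the functional. In electronic energy in the gas phase, the change from B3LYP-D3(BJ)/def2-SVP to B3LYP-D3(BJ)/def2-TZVP//B3LYP-D3(BJ)/def2-SVP lowers the barrier, counted from the reactant at its lowest located minimum, by 1.3 kcal/mol. The next two change the functional. In electronic energy in the gas phase, the change from B3LYP-D3(BJ)/def2-SVP to M06-2X/6-311+G(d,p)//B3LYP-D3(BJ)/def2-SVP raises the barrier, counted from the reactant at its lowest located minimum, by 4.0 kcal/mol. The last one stays with that new functional and changes the basis set. In electronic energy in the gas phase, the change from B3LYP-D3(BJ)/def2-SVP to M06-2X/def2-TZVP//B3LYP-D3(BJ)/def2-SVP raises the barrier, counted from the reactant at its lowest located minimum, by 3.9 kcal/mol.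

Where does the open chain end up? The step has a reaction energy in electronic energy between the minima at the two ends of the path at ωB97M-V/def2-TZVP//B3LYP-D3(BJ)/def2-SVP in the gas phase that comes to 3.1 kcal/mol. I also note a reaction energy in electronic energy between the minima at the two ends of the path at B3LYP-D3(BJ)/def2-SVP in the gas phase that comes to -1.8 kcal/mol.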